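`[BH3-:8][NH3+:9].C[C:4](CCC#N)=[O:6]>>[BH2:8][NH2:9].C[C@@H:4](CCC#N)[OH:6]`

`[BH3-:8][NH3+:9].C[C:4](CC1OCCO1)=[O:6]>>[BH2:8][NH2:9].C[C@@H:4](CC1OCCO1)[OH:6]`

The pair shown is made of two reactions of a single class: from left to right as drawn, a transfer of two hydrogens from an amine borane to a carbonyl group each time.

One group separates these two reactions: the cyanomethyl member has a cyanomethyl group where the 1,3-dioxolan-2-yl member has a 1,3-dioxolan-2-yl group. The cyanomethyl group is a methylene carrying a cyano group. The 1,3-dioxolan-2-yl group is a ring of five atoms, two of them oxygens, joined to the chain through the carbon between those oxygens.

On the left-hand side of each reaction stand two molecules: the amine borane, with a negative formal charge drawn on B8 and a positive one on N9, and a methyl ketone, whose carbonyl carbon C4 is double-bonded to O6. On the right-hand side stand the uncharged aminoborane and a secondary alcohol. Two bonds are new on the right-hand side: H9-O6 forms and H8-C4 forms. Two are gone: H9-N9 breaks and B8-H8 breaks. C4-O6 drops to a single bond, and C4 is drawn as a stereocentre.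

On both sides the changed group sits further off: it is bonded to the methylene carbon next to C4, and that methylene stands between the group and C4.

The reaction energies compared are electronic ones, from the single level B3LYP-D3(BJ)/def2-SVP; both reaction energies are defined alike: the difference between the separate, relaxed molecules of the two sides, with the left-hand side subtracted; the structures of reactants and products were optimised once, in the gas phase, and both media use them; which member has the lower, that is the more negative, reaction energy is said only for differences above 1.0 kcal/mol.

The cyanomethyl member's reaction energy in the gas phase amounts to -19.0 kcal/mol, the 1,3-dioxolan-2-yl member's to -21.0 kcal/mol, so that the 1,3-dioxolan-2-yl member lies 2.0 kcal/mol lower.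

For the reaction energy in a conductor-like polarizable continuum model of acetonitrile the calculation returns -7.2 kcal/mol for the cyanomethyl member and -9.5 kcal/mol for the 1,3-dioxolan-2-yl member; the two differ by 2.3 kcal/mol, with the 1,3-dioxolan-2-yl member the lower.

Run the 1,3-dioxolan-2-yl member's reaction forwards and the cyanomethyl member's backwards, on paper: the energy of that exchange is the 1,3-dioxolan-2-yl member's reaction energy less the cyanomethyl member's.

The step from the gas phase to the conductor-like model of acetonitrile changes the reaction energy of the cyanomethyl member by +11.8 kcal/mol and that of the 1,3-dioxolan-2-yl member by +11.5 kcal/mol; the difference between the two changes by 0.3 kcal/mol, from -2.0 kcal/mol to -2.3 kcal/mol.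

The count for this class covers 271 pairs built from 249 reactions: signs aside, the median is 10.4 kcal/mol for a reaction energy's shift and 0.6 kcal/mol for a difference's change, and 1.3 kcal/mol bounds the change in eight pairs out of ten; ranking is possible in the gas phase for 198 pairs: in the conductor-like model of acetonitrile the ranking comes out the same in 183, opposite in 1, too close to call in 14; that count includes this pair.

If the pair is a new one of this class, no correction is applied: the difference in the gas phase is taken over in the conductor-like model of acetonitrile, and eight times out of ten that misses by 1.3 kcal/mol or less; the lower member stays the lower in 183 of 198 pairs that can be ranked; one reaction energy alone shifts by 10.4 kcal/mol in the median, at least double the 0.6 kcal/mol of a difference; the counts compare one setting with the other and give no verdict on the continuum model.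

In this pair the difference changes by 0.3 kcal/mol, within the rule's 1.3 kcal/mol; and the 1,3-dioxolan-2-yl member keeps the lower reaction energy from the gas phase to the conductor-like model of acetonitrile.

How often such an estimate holds was counted on some computed cases of the class; for further cases it may hold less often.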